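`[CH:2]#[N+:5][O-:7].FC(F)(F)Oc1ccc([C:3]#[N:6])cc1>>FC(F)(F)Oc1ccc(-[c:3]2[o:7][n:5][cH:2][n:6]2)cc1`

`Br[C:2]#[N+:5][O-:7].FC(F)(F)Oc1ccc([C:3]#[N:6])cc1>>FC(F)(F)Oc1ccc(-[c:3]2[o:7][n:5][c:2](Br)[n:6]2)cc1`

The two reactions drawn here belong to one class: read from left to right, each is a 1,3-dipolar cycloaddition of a nitrile oxide to a cyano group.

The single change between the two drawings: the hydrogen on C2 in the hydrogen member is a bromine on C2 in the bromo member. Everything else is drawn alike.

The nitrile oxide in each member is a chain of C2, N5 and O7, with C2 triple-bonded to N5, N5 formally positive and O7 formally negative. Its partner is the same molecule in both members: a benzene ring carrying a cyano group, C3 triple-bonded to N6, and, para to that, a trifluoromethoxy group attached through its oxygen.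

Two new bonds form in both members. C2-N6 joins the carbon end of the nitrile oxide to the cyano nitrogen, and O7-C3 joins its oxygen to the cyano carbon. As drawn, no link between two atoms is lost: C2-N5 is triple on the left and double on the right, and N6-C3 is triple on the left and double on the right.

The changed group sits directly on a reacting atom: C2 is the atom that takes on the new bond to N6.

The products are oxadiazoles, five-membered rings running C3, O7, N5, C2, N6 and back to C3, with the substituted benzene ring on C3. On C2, the hydrogen member's product keeps its hydrogen and the bromo member's product its bromine.

At 1.0 kcal/mol or less a gap counts as too close to call; both media use one set of geometries, optimised in the gas phase; every barrier below is an electronic energy at B3LYP-D3(BJ)/def2-SVP; a barrier means, for both members, the height above the separated molecules.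

The hydrogen member comes to a barrier of 11.8 kcal/mol in the gas phase, the bromo member to one of 8.5 kcal/mol; the bromo member's is the lower by 3.3 kcal/mol.

In a conductor-like polarizable continuum model of acetonitrile the barrier is 16.1 kcal/mol for the hydrogen member and 12.9 kcal/mol for the bromo member: the bromo member has the lower barrier, by 3.2 kcal/mol.

From the gas phase to the conductor-like model of acetonitrile the hydrogen member's barrier moves by +4.3 kcal/mol and the bromo member's by +4.4 kcal/mol; with its sign, as the bromo member's barrier less the hydrogen member's, the gap reads -3.3 kcal/mol and then -3.2 kcal/mol: a move of 0.1 kcal/mol.

Taking the counted pairs of the class together, 60 pairs of 45 reactions, a barrier's move has a median size of 4.0 kcal/mol, a gap's move one of 0.2 kcal/mol, and eight of ten gaps move by no more than 0.7 kcal/mol; among the 44 pairs with a called gap in the gas phase the order is the same in the conductor-like model of acetonitrile for 38, the other way round for none and too close to call for 6; this pair is one of those counted.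

As for a further pair of this class, the gap in the gas phase carries over to the conductor-like model of acetonitrile as it is, within 0.7 kcal/mol in eight cases of ten; the barriers themselves move at least twice as far: 4.0 kcal/mol in the median against 0.2 kcal/mol; how true the continuum model is lies outside these numbers.

The gap of this pair moves by 0.1 kcal/mol, which lies within the 0.7 kcal/mol that covers eight cases of ten; the order of the two holds, with the bromo member the lower in the gas phase as in the conductor-like model of acetonitrile.

How often such an estimate holds was counted on some computed cases of the class; for further cases it may hold less often.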